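`N#CC[N:9]=[N+:1]=[N-:4].COC(=O)C[C:2]#[CH:6]`

What stays the same in both reactions has to be pinned down before anything is compared. The alkyne `[CH:6]#[C:2]CC(=O)OC` is common to both, with its ester group on the methylene attached to C2 and a hydrogen on the terminal carbon C6. The azide chain is also common to both: N9 is joined to N1, and N1 to N4. The reaction as drawn for one member is `N#CC[N:9]=[N+:1]=[N-:4].COC(=O)C[C:2]#[CH:6]>>COC(=O)C[c:2]1[n:9](CC#N)[n:1][n:4][cH:6]1`. Two bonds form, N9-C2 and N4-C6, and a ring of five atoms closes.

One thing differs, the group on N9. It is cyanomethyl in `N#CC[N:9]=[N+:1]=[N-:4]` and isopropyl in `CC(C)[N:9]=[N+:1]=[N-:4]`. N9 gains a bond in this reaction, and the varied group sits directly on that reacting atom. The other new bond, N4-C6, starts from an atom two bonds away from N9.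

What has to be known? How high is each barrier? Does the change at N9 reach only the bond at N9, or N4-C6 as well? And where does each reaction end?

Energies need a stated basis: unless something else is named, an energy here is an electronic energy at ωB97M-V/def2-TZVP on geometries from B3LYP-D3(BJ)/def2-SVP in the gas phase and a barrier is counted from the separated molecules. On that basis, from the cyanomethyl member to the isopropyl member the barrier in electronic energy above the separated molecules at ωB97M-V/def2-TZVP//B3LYP-D3(BJ)/def2-SVP in the gas phase goes up by 1.8 kcal/mol, from 15.7 kcal/mol to 17.5 kcal/mol.

Now the saddle points, and the bond to inspect is N9-C2, on the very atom that carries the group. In the optimised structures, N9-C2 at the transition state of the cyanomethyl member, 2.25 Å, is longer than that bond at the transition state of the isopropyl member, 2.21 Å. How do the two new bonds stand within each member? For the cyanomethyl azide, N9-C2 at the transition state of the cyanomethyl member, 2.25 Å, is longer than N4-C6, 2.12 Å. For the isopropyl azide, N4-C6 at the transition state of the isopropyl member, 2.13 Å, is shorter than N9-C2, 2.21 Å.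

Distances alone leave a question open: how far has each bond come? That calls for bond orders, and the bond orders are of Wiberg's kind, in the IAO basis, at B3LYP-D3(BJ)/def2-SVP. In the calculation, N4-C6 and N9-C2 are about equally far along at the transition state of the isopropyl member. Across the pair, the two members are about the same in the N4-C6 distance, the mean share of their change in bond order that the two forming bonds have made and the synchronicity, all at the transition state. And the position of the saddle point along the path? Here the transition state is early in both members.

Where does the step end? For the two ring products, the reaction energy in electronic energy between the separate, relaxed molecules of the two sides at ωB97M-V/def2-TZVP//B3LYP-D3(BJ)/def2-SVP in the gas phase for the isopropyl member, -77.1 kcal/mol, is higher than that for the cyanomethyl member, -78.2 kcal/mol.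

One check remains, on the method that supplied the geometries: the barrier in electronic energy above the separated molecules at B3LYP-D3(BJ)/def2-SVP in the gas phase for the cyanomethyl member, 8.7 kcal/mol, is lower than that for the isopropyl member, 10.8 kcal/mol.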